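At the reactant end of the path every bond is still as drawn, and the whole change to come is written `[BH3-:4][NH3+:1].CC(C)(c1ccncc1)[CH:3]=[O:9]>>[BH2:4][NH2:1].CC(C)(c1ccncc1)[CH2:3][OH:9]`. As drawn, from left to right, this step is a transfer of two hydrogens from an amine borane to a carbonyl group.

The amine borane is `[BH3-:4][NH3+:1]`, ammonia borane. Boron B4 and nitrogen N1 are joined by a single bond, each of these atoms carries three hydrogens, and the drawing places a formal negative charge on B4 and a formal positive charge on N1. Two of the hydrogens move: H1 on N1 and H4 on B4. The other two hydrogens on each of these atoms stay where they are. The carbonyl partner is `CC(C)(c1ccncc1)[CH:3]=[O:9]`, an aldehyde. Its carbonyl carbon C3 is double-bonded to O9 and carries one hydrogen of its own and a quaternary carbon, while O9 bears no further group. That quaternary carbon bears two methyl groups and a pyridine ring, a six-membered ring with one nitrogen, joined through the ring carbon opposite that nitrogen. The ring nitrogen carries no label, and none of its bonds changes.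

Four bonds to hydrogen are concerned. H1 leaves nitrogen: H1-N1 breaks and H1-O9 forms, and the carbonyl oxygen becomes a hydroxyl oxygen. H4 leaves boron: B4-H4 breaks and H4-C3 forms, and C3 comes to carry a second hydrogen. C3-O9 drops to a single bond. Each of the two hydrogens thus crosses from the amine borane to the aldehyde in the same step, one to each end of the carbonyl group: the hydrogen from nitrogen goes to oxygen, the hydrogen from boron to carbon. The products are `[BH2:4][NH2:1]`, with two hydrogens remaining on each of B4 and N1 and with the formal charges gone, and `CC(C)(c1ccncc1)[CH2:3][OH:9]`, the primary alcohol in which C3 carries two hydrogens and O9 carries the former H1. B4-N1 is drawn as a single bond on both sides of the reaction. The quaternary carbon, its two methyl groups and the pyridine ring pass through the step unchanged as drawn.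

At B3LYP-D3(BJ)/def2-SVP in the gas phase: electronic energies, counted from the complex of the two partners; a bond's progress is the share made of its change in Wiberg bond order between the path's two ends. This step's barrier is 8.3 kcal/mol and its reaction energy -18.9 kcal/mol. The saddle point in numbers: H1-O9 1.40 Å (bond order 0.26), H4-C3 1.38 Å (bond order 0.43), H1-N1 1.13 Å (bond order 0.63) and B4-H4 1.37 Å (bond order 0.51). At the saddle point the four forming and breaking bonds have come 37% of their way on the mean; its class, 97 steps computed alike, has a median of 38%, with eight of ten from 35% to 41%: this step lies inside that span. These steps split at their median reaction energy, -15.3 kcal/mol: the more downhill half has its saddle points at a median of 38%, the other half at 39%: within a point of each other: in this class the two halves do not part; this step is of the more downhill half. Three classes, computed alike and ordered by their median reaction energies, each with that median and, behind it, the median of how far the bonds have come at its saddle points: 166 steps of the kind an intramolecular Diels-Alder reaction: -36.3 kcal/mol, 35%; this step's own class, 97 steps: -15.3 kcal/mol, 38%; 58 steps of the kind a 1,5-electrocyclisation of a vinyldiazo compound to a 3H-pyrazole: -2.4 kcal/mol, 41%. On a next step of this step's class allow for 3 points to either side of the class's median: eight of ten or more of its steps lie within that. At the more reliable ωB97M-V/def2-TZVP the median reaction energy for the 1,5-electrocyclisation of a vinyldiazo compound to a 3H-pyrazole would be about -9 kcal/mol in place of -2.4 kcal/mol.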